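Put the two molecules on the board: the diene `Cl[C:7]1=[CH:2][CH:6]=[CH:4]C1` and the fluorinated ester `COC(=O)[C:5](F)=[CH2:1]`. All four paths in this case begin with this same pair. In the diene, C7 carries the chlorine and C4 is the other end. In the ester partner, C5 carries the fluorine and the ester group, and C1 is the methylene end.

So where is the fork? You can join the ends in two ways. In the ortho pairing, C7-C5 and C4-C1 form. In the meta pairing, C7-C1 and C4-C5 form. Whichever pairing you take, C2-C6 rises to a double bond, C7-C2 drops to a single bond, C6-C4 drops to a single bond and C5-C1 drops to a single bond. Each pairing also comes in an endo and an exo form, and the reacting atoms form a ring of six atoms at the transition state on all four paths. The exo ortho path ends in `COC(=O)[C@]1(F)C[C@H]2C=C[C@]1(Cl)C2`, the endo meta path in `COC(=O)[C@]1(F)C[C@]2(Cl)C=C[C@H]1C2`, the endo ortho path in `COC(=O)[C@]1(F)C[C@@H]2C=C[C@@]1(Cl)C2` and the exo meta path in `COC(=O)[C@@]1(F)C[C@]2(Cl)C=C[C@H]1C2`.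

One convention for what comes next: by bond order is meant the Wiberg bond order in the IAO basis, by charge the IAO charge, at B3LYP-D3(BJ)/def2-SVP. Now you have three questions to hold in mind. How far has each new bond come at its transition state? How high is each barrier? Does any one path stand apart?

Start with exo ortho, where C7 pairs with C5 and C4 with C1. The optimised saddle point has lengths of 2.49 Å for C7-C5 and 2.04 Å for C4-C1 at the transition state of the exo ortho path. Before you can put an energy on it, you need the ground rules: what follows is electronic energy at ωB97M-V/def2-TZVP on geometries from B3LYP-D3(BJ)/def2-SVP in the gas phase wherever nothing else is named, with each barrier counted from the separated molecules. The calculation gives a barrier of 13.4 kcal/mol in electronic energy above the separated molecules at ωB97M-V/def2-TZVP//B3LYP-D3(BJ)/def2-SVP in the gas phase on the exo ortho path.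

Turn to endo meta, where C7 pairs with C1 and C4 with C5. Which of the two new bonds is the shorter here? C7-C1 at the transition state of the endo meta path, 2.10 Å, is shorter than C4-C5, 2.33 Å. Next comes a barrier of 14.7 kcal/mol in electronic energy above the separated molecules at ωB97M-V/def2-TZVP//B3LYP-D3(BJ)/def2-SVP in the gas phase on the endo meta path.

Endo ortho returns to the ortho pairing, and its saddle point has lengths of 2.45 Å for C7-C5 and 2.04 Å for C4-C1 at the transition state of the endo ortho path. Beside it stands a barrier of 14.5 kcal/mol in electronic energy above the separated molecules at ωB97M-V/def2-TZVP//B3LYP-D3(BJ)/def2-SVP in the gas phase on the endo ortho path.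

Exo meta shares the meta pairing. And its two new bonds? C7-C1 at the transition state of the exo meta path, 2.10 Å, is shorter than C4-C5, 2.36 Å. For this structure you read a barrier of 13.8 kcal/mol in electronic energy above the separated molecules at ωB97M-V/def2-TZVP//B3LYP-D3(BJ)/def2-SVP in the gas phase on the exo meta path.

Now set the paths beside each other. Across the four, the calculation has a range of 1.3 kcal/mol between the lowest and the highest value of the barrier in electronic energy above the separated molecules at ωB97M-V/def2-TZVP//B3LYP-D3(BJ)/def2-SVP in the gas phase in the series. What of the two exo paths? The barrier in electronic energy above the separated molecules at ωB97M-V/def2-TZVP//B3LYP-D3(BJ)/def2-SVP in the gas phase of the exo meta path and that of the exo ortho path lie 0.4 kcal/mol apart, which counts as about the same. In the calculation, the exo ortho path and the exo meta path lie too close to name a winner. And the two ortho paths? From the exo ortho path to the endo ortho path the barrier in electronic energy above the separated molecules at ωB97M-V/def2-TZVP//B3LYP-D3(BJ)/def2-SVP in the gas phase goes up by 1.1 kcal/mol, from 13.4 kcal/mol to 14.5 kcal/mol.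

What about the products? In rising order of the reaction energy in electronic energy between the separate, relaxed molecules of the two sides at ωB97M-V/def2-TZVP//B3LYP-D3(BJ)/def2-SVP in the gas phase: the exo meta path, -33.4 kcal/mol, and the endo meta path, -33.2 kcal/mol, and the exo ortho path, -32.7 kcal/mol, about the same; the endo ortho path, -31.6 kcal/mol.

Back to the transition states, one question at a time. Where on the way to the product do they stand? The transition state is early in all four paths. Which new bond has come further on the ortho paths? At the transition state of the exo ortho path, C4-C1 is further along than C7-C5, and C4-C1 is further along than C7-C5 at the transition state of the endo ortho path.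

Charge is the last thing to look at. How does C7 compare across the paths? In rising order of the charge on C7 at the transition state: the endo ortho path, -0.02 e, and the exo ortho path, -0.01 e, about the same; the endo meta path, 0.02 e, and the exo meta path, 0.02 e, about the same. And the two carbons of the ester partner? The exo ortho structure carries 0.20 e on C5 at the transition state of the exo ortho path and -0.28 e on C1. The exo meta structure carries 0.21 e on C5 at the transition state of the exo meta path and -0.29 e on C1.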